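Two ketenes, one aldehyde. The fluoro member starts from `O=[C:9]=[CH:4]F`, the chloro member from `O=[C:9]=[CH:4]Cl`, and both meet the aldehyde `Fc1cc(F)cc([CH:1]=[O:8])c1`. The one thing that varies is the halogen on C4, and C4 is itself a reacting atom: it takes on the new bond to C1. C4 is double-bonded to C9, the middle carbon of the ketene. C1 is the aldehyde carbon, bearing the ring with its two fluorines, and O8 is the aldehyde oxygen. C4-C1 and C9-O8 form. The products are four-membered rings, `O=C1O[C@@H](c2cc(F)cc(F)c2)[C@H]1F` and `O=C1O[C@H](c2cc(F)cc(F)c2)[C@@H]1Cl`.

From these structures the forecaster reasoned that O8 would add to C9 first. It expected negative charge to build up on C4 while C4-C1 stayed long. The barrier should then depend on how well the halogen would tolerate that charge. Chlorine was expected to accept it readily. The forecaster thought that fluorine would repel it through its lone pairs. The forecaster concluded that the chloro member would have the lower barrier and that the fluoro member would lie above it by a stated gap.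

Energies are given in electronic energy at ωB97M-V/def2-TZVP//B3LYP-D3(BJ)/def2-SVP in the gas phase, unless something else is named, and a barrier is counted from the separated molecules. The blind forecast that the chloro member would have the lower barrier does not hold: the barrier in electronic energy above the separated molecules at ωB97M-V/def2-TZVP//B3LYP-D3(BJ)/def2-SVP in the gas phase for the fluoro member, 13.3 kcal/mol, is lower than that for the chloro member, 19.1 kcal/mol. For the gap itself, the blind forecast of 2.0 kcal/mol for the gap by which the chloro member would lie below the other, both barriers taken in electronic energy above the separated molecules at ωB97M-V/def2-TZVP//B3LYP-D3(BJ)/def2-SVP in the gas phase, came out 7.8 kcal/mol too large. In the calculation, going from fluoro to chloro on C4, the barrier in electronic energy above the separated molecules at ωB97M-V/def2-TZVP//B3LYP-D3(BJ)/def2-SVP in the gas phase of the chloro member lies 5.8 kcal/mol above that of the fluoro member.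

Next, the two transition states, one bond at a time. By bond order is meant the Wiberg bond order in the IAO basis, at B3LYP-D3(BJ)/def2-SVP. The halogen's own carbon comes up with C4-C1, the bond it forms to the aldehyde carbon. The two members are about the same in the mean share of their change in bond order that the two forming bonds have made and the share of its change in bond order that C4-C1 has made, all at the transition state. Then C9-O8, one atom away from the halogen's carbon: the share of its change in bond order that C9-O8 has made at the transition state of the fluoro member, 39%, is smaller than that at the transition state of the chloro member, 46%. For the chloro member, C9-O8 is further along than C4-C1 at the transition state of the chloro member. How evenly do the two forming bonds change? The synchronicity at the transition state of the chloro member, 0.66, is smaller than that at the transition state of the fluoro member, 0.72. On where each transition state sits along the path, the transition state is early in both members.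

Closing the ring brings each member to its end point, and here the reaction energy in electronic energy between the separate, relaxed molecules of the two sides at ωB97M-V/def2-TZVP//B3LYP-D3(BJ)/def2-SVP in the gas phase for the chloro member, -34.8 kcal/mol, is higher than that for the fluoro member, -41.6 kcal/mol. One more look at the two barriers, from the level that built the geometries: the barrier in electronic energy above the separated molecules at B3LYP-D3(BJ)/def2-SVP in the gas phase for the fluoro member, 8.1 kcal/mol, is lower than that for the chloro member, 13.1 kcal/mol.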